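Look at what sits around the reacting atoms. In the enol ether `C=[CH:6][O:2]C`, C6 is a vinyl carbon bonded to the methoxy oxygen O2, which carries a methyl group. In formamide, `N[CH:3]=[O:8]`, the carbon C3 bears a hydrogen, an amino group and the carbonyl oxygen O8. Neither reactant has a stereocentre.

The two channels change the very same bonds. O2-C3 forms, C6-O8 forms, and C6-O2 breaks, while the double bond C3-O8 drops to a single bond. The four atoms C6, O2, C3 and O8 make up a four-membered ring at the saddle point. In the product, C3 carries four different groups: hydrogen, the amino group, O2 with its methyl group, and O8 with the vinyl group. Channel 1 is drawn as giving `C=[CH:6][O:8][C@@H:3](N)[O:2]C` and channel 2 as giving `C=[CH:6][O:8][C@H:3](N)[O:2]C`, mirror images which differ only in the handedness drawn at C3. The two channels are one and the same reaction, which gives both enantiomers, and any gap between their numbers comes only from the shapes of the structures computed, not from the hand drawn.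

The forecaster reasoned that nothing chiral is present in either reactant or around them. It reasoned that the two saddle points should therefore be mirror images, and that the two products should be mirror images as well. Mirror images would have equal energies, so the forecaster expected that the two barriers would come out equal.

Now the geometries. At the saddle point the calculation finds O2-C3 at 1.92 Å and C6-O8 at 1.70 Å and C6-O2 at 1.76 Å at the transition state of channel 1. For channel 2 the calculation finds O2-C3 at 1.65 Å and C6-O8 at 1.77 Å and C6-O2 at 1.71 Å at the transition state of channel 2. These are two distinct pictures of the four-membered ring, and they can be set side by side one bond at a time. On the bond to the formamide carbon: O2-C3 at the transition state of channel 1, 1.92 Å, is longer than that bond at the transition state of channel 2, 1.65 Å. On the bond from the carbonyl oxygen to the vinyl carbon: C6-O8 at the transition state of channel 2, 1.77 Å, is longer than that bond at the transition state of channel 1, 1.70 Å. On the bond from the methoxy oxygen to the vinyl carbon: C6-O2 at the transition state of channel 2, 1.71 Å, is shorter than that bond at the transition state of channel 1, 1.76 Å. So the guess that the two saddle points would be mirror images does not hold for the particular structures computed.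

A word on the electronic quantities: the bond orders are of Wiberg's kind, in the IAO basis and the charges are IAO charges, at B3LYP-D3(BJ)/def2-SVP on the data set's geometries. Within the ring of channel 1, C6-O8 is further along than O2-C3 at the transition state of channel 1, and C6-O8 and C6-O2 are about equally far along at the transition state of channel 1. In the other ring, at the transition state of channel 2, C6-O8 and C6-O2 are about equally far along. On position overall, the transition state is central in both channels. The two oxygens carry the difference in charge: the charge on O2 at the transition state of channel 2, -0.31 e, is more positive than that at the transition state of channel 1, -0.44 e, and the charge on O8 at the transition state of channel 1, -0.42 e, is more positive than that at the transition state of channel 2, -0.51 e. On the two carbons, the two channels are about the same in the charge on C3 and the charge on C6, all at the transition state.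

What does this ring cost? For the energies, barriers are counted from the separate reactants, each as the data set optimised it on its own; unless something else is named they are given in electronic energy, in the gas phase, at B3LYP-D3/TZVP. The energies are the RGD1 data set's own, at B3LYP-D3/TZVP; the set assigned each saddle point to its reaction with a trained classifier and reports no path followed from any of them at a DFT level; bond orders and charges are ours, at B3LYP-D3(BJ)/def2-SVP on the data set's geometries. On the two reaction energies, the calculation gives that the reaction energy in electronic energy at B3LYP-D3/TZVP in the gas phase (between the molecules of the two sides, each as the data set optimised it on its own) on channel 1, 7.9 kcal/mol, and that on channel 2, 7.9 kcal/mol, are about the same. On the two barriers: the blind forecast that the two barriers would come out about the same holds: the barrier in electronic energy at B3LYP-D3/TZVP in the gas phase (above the separate reactants, each as the data set optimised it on its own) on channel 1, 69.0 kcal/mol, and that on channel 2, 69.7 kcal/mol, are about the same. For the gap itself, the calculation gives that the barrier in electronic energy at B3LYP-D3/TZVP in the gas phase (above the separate reactants, each as the data set optimised it on its own) of channel 2 and that of channel 1 lie 0.7 kcal/mol apart, which counts as about the same. As to a choice between the two, channel 1 and channel 2 are the same reaction, so there is no winner to name.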